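Which bonds have to be made and broken in `c1coc(-c2cc[n:1]cc2)c1.C[C:7](=[O:8])[O:3][OH:4]>>c1coc(-c2cc[n+:1]([O-:4])cc2)c1.C[C:7]([OH:8])=[O:3]`? N1-O4 and H4-O8 have to form, and O4-H4 and O4-O3 have to break.

The step drawn here, read from left to right, is an oxidation of a pyridine at nitrogen to its N-oxide by a peracid.

What does the nitrogen start with? N1 stands in a six-membered ring of five carbons and one nitrogen. It is bonded to its two ring carbons and carries neither a hydrogen nor a formal charge. The ring carbon opposite N1 bears a furan ring, joined through the furan carbon next to the furan oxygen.

What does the peracid bring to N1? In this molecule C7 carries a methyl group, a double bond to O8 and a single bond to O3. O3 is singly bonded to O4, and O4 carries H4, the one hydrogen on an oxygen in the molecule. The chain O4, O3, C7, O8 links the atom that goes to N1 with the atom that receives H4.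

What is new in the products? N1 now bears O4 as a terminal oxygen, with a formal positive charge on N1 and a formal negative charge on O4. The second product is acetic acid, in which O8 bears the former H4. C7-O8 drops to a single bond, and O3-C7 rises to a double bond.

Geometries from B3LYP-D3(BJ)/def2-SVP; on them electronic energies in the gas phase, barriers from the separated molecules. The barrier of this step: 11.7 kcal/mol at B3LYP-D3(BJ)/def2-SVP; 22.4 kcal/mol at ωB97M-V/def2-TZVP; the move, +10.7 kcal/mol. In its class the 58 steps computed alike have a median move of +10.6 kcal/mol; eight of ten are found in the span from +10.1 kcal/mol to +12.0 kcal/mol: this step lies inside that span. What carries over to a next step computed alike is the barrier at B3LYP-D3(BJ)/def2-SVP plus the class's median, with an allowance of 1.4 kcal/mol, as an estimate of the barrier at ωB97M-V/def2-TZVP: in the class itself that held for eight of ten or more of the steps. The bare distance between this step's two barriers is 10.7 kcal/mol; the sum comes to 22.3 kcal/mol with the median, 0.1 kcal/mol away: within the allowance. This step is one of the 58 steps counted.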